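`FC(F)(F)c1ccc([N:2]=[N+:6]=[N-:8])cc1.c1cc([C:1]#[CH:5])ccn1>>FC(F)(F)c1ccc(-[n:2]2[n:6][n:8][c:1](-c3ccncc3)[cH:5]2)cc1`

`C[Si](C)(C)[N:2]=[N+:6]=[N-:8].c1cc([C:1]#[CH:5])ccn1>>C[Si](C)(C)[n:2]1[n:6][n:8][c:1](-c2ccncc2)[cH:5]1`

One class holds both reactions shown: taken from left to right as drawn, either one is a 1,3-dipolar cycloaddition of an azide to an alkyne.

Common to the 4-(trifluoromethyl)phenyl member and the trimethylsilyl member is the alkyne partner `[CH:5]#[C:1]c1ccncc1`: a pyridine ring carrying, opposite its nitrogen, a terminal alkyne whose inner carbon is C1 and whose end carbon, with its hydrogen, is C5. On the left-hand side of each reaction this alkyne stands beside an organic azide, a chain of three nitrogen atoms, N2, N6 and N8, with a formal positive charge on N6 and a formal negative charge on N8. The right-hand side holds one molecule, with a triazole ring of five atoms: N2, N6, N8, C1 and C5. This ring carries no formal charges. Its two new bonds are N2-C5 and N8-C1: N2 is joined to the carbon bearing hydrogen, N8 to the carbon bearing the pyridine ring. No pair of atoms bonded on the left-hand side is parted on the right-hand side. What is gone is the triple bond C5-C1 and the drawn double bonds N2-N6 and N6-N8. The one group that is changed sits on N2: a 4-(trifluoromethyl)phenyl group, bonded through a ring carbon, in the 4-(trifluoromethyl)phenyl member, and a trimethylsilyl group, bonded through silicon, in the trimethylsilyl member. On the left-hand side N2 is the end of the azide chain; on the right-hand side it is a ring atom bonded to N6 and C5. On either side the group stands directly on an atom whose bonds change.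

The same structures, optimised at B3LYP-D3(BJ)/def2-SVP, are used for both kinds of energy, and the harmonic frequencies come from that level; either member's reaction energy is a difference between the separate, relaxed molecules of the two sides: right-hand side less left-hand side; lower means more negative or less positive, and a lower member is named only where the two differ by more than 1.0 kcal/mol; the reaction energies compared come from the single level B3LYP-D3(BJ)/def2-SVP, for the gas phase; each free energy is that of ideal gases at 1 atm and 298.15 K; two molecules end as one in both reactions: translation and rotation are given up for vibration, a loss of entropy that the free energy counts and the electronic energy does not.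

The 4-(trifluoromethyl)phenyl member has a reaction energy of -71.8 kcal/mol in electronic energy, the trimethylsilyl member one of -69.3 kcal/mol; the 4-(trifluoromethyl)phenyl member's reaction energy is the lower of the two, by 2.5 kcal/mol.

In free energy the 4-(trifluoromethyl)phenyl member shows a reaction energy of -54.4 kcal/mol, the trimethylsilyl member one of -51.6 kcal/mol: a difference of 2.8 kcal/mol, and the 4-(trifluoromethyl)phenyl member lies lower.

The difference, the trimethylsilyl member's reaction energy less the 4-(trifluoromethyl)phenyl member's, is itself a reaction energy: that of a formal exchange, the trimethylsilyl member's reaction run forwards and the 4-(trifluoromethyl)phenyl member's run backwards.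

From electronic energy to free energy, +17.4 kcal/mol is the shift of the 4-(trifluoromethyl)phenyl member's reaction energy and +17.7 kcal/mol that of the trimethylsilyl member's; that takes the difference from +2.5 kcal/mol to +2.8 kcal/mol: a change of 0.3 kcal/mol.

In this class, where 420 pairs of 327 reactions are counted, 0.4 kcal/mol is the median size of a difference's change, 18.2 kcal/mol that of a reaction energy's shift; in eight pairs out of ten the change is 0.8 kcal/mol or less; for the 264 pairs that can be ranked in electronic energy, the ranking in free energy is the same in 225, reversed in none and too close to call in 39; this pair was itself counted.

Given a further pair from this class, take the difference as it stands in electronic energy and use that value in free energy: eight pairs out of ten stay within 0.8 kcal/mol; the ranking is kept in 225 of 264 ranked pairs; the 0.4 kcal/mol of a difference compares with 18.2 kcal/mol for a reaction energy on its own: at least double; the accuracy of the harmonic treatment is not what these counts test.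

This pair: a change of 0.3 kcal/mol in the difference, within the 0.8 kcal/mol that covers eight pairs in ten; the ranking is the same both times: the 4-(trifluoromethyl)phenyl member lies lower in electronic energy and in free energy.

How often such an estimate holds was counted on some computed cases of the class; for further cases it may hold less often.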